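`COC(=O)O[C:7]1=[CH:4][CH:6]=[CH:2][C@H:5]1[SiH3:1]`

One bond to silicon has to be made and one has to be broken: Si1-C2 forms and Si1-C5 breaks, and the silyl group passes from C5 to the neighbouring ring carbon C2. The reactant, `COC(=O)O[C:7]1=[CH:4][CH:6]=[CH:2][C@H:5]1[SiH3:1]`, is a five-membered carbon ring made up of C7, C4, C6, C2 and C5. As drawn, it holds two ring double bonds, one between C7 and C4 and one between C6 and C2, and C5 is its one saturated ring carbon, bearing the silyl group and a hydrogen. C2, C4 and C6 each carry one hydrogen. The remaining substituent is a methyl carbonate group, attached through oxygen to C7. C7 and C5 are directly bonded, which places the carbonate-bearing carbon next to the silyl-bearing carbon in the reactant.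

The ring double bonds are redrawn in the same step. C5-C7 rises to a double bond and C6-C4 rises to a double bond, while C2-C6 drops to a single bond and C4-C7 drops to a single bond. The product, `COC(=O)O[C:7]1=[CH:5][C@H:2]([SiH3:1])[CH:6]=[CH:4]1`, has the same five ring atoms in the same cyclic sequence. C2 is now the saturated ring carbon, bearing the silyl group and a hydrogen, and C5 keeps its hydrogen as a doubly bonded ring carbon. The methyl carbonate group stays on C7, and its carbonyl and methoxy parts are drawn unchanged. In the product, C5 stands between C7 and the silyl-bearing carbon C2. These drawings give the connectivity of the two ends and say nothing of the path between them. The two ends are isomers, and each has one stereocentre: C5 in the reactant and C2 in the product.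

For this reaction's class there is a card, counted over 43 reactions that we computed ourselves; as drawn, each is a [1,5]-sigmatropic shift of a silyl group around a cyclopentadiene ring, and each has a path that joins its two ends; all of them are computed here along the path that moves the silyl group from the saturated ring carbon to the neighbouring ring carbon on the side away from the ring's other group, and start from a 5-(dimethylsilyl)cyclopentadiene with a group at position 1, a 5-silylcyclopentadiene with a group at position 1 or a 5-(trimethylsilyl)cyclopentadiene with a group at position 1. At ωB97M-V/def2-TZVP//B3LYP-D3(BJ)/def2-SVP in the gas phase, all energies are electronic; a barrier counts from the minimum at the reactant end of the path. From 12.3 kcal/mol to 14.3 kcal/mol run the middle eight tenths of the card's barriers; the median of all is 12.8 kcal/mol. The card's test on itself: each member is left out in turn and given the median of the others; the mean absolute error is 0.7 kcal/mol, and 91% of the estimates lie within two kcal/mol. This reaction's own estimate, made without it, is 12.8 kcal/mol. Computed for this reaction itself, the barrier is 12.7 kcal/mol. Against the card's middle eight tenths this barrier lies inside the span. The estimate came out 0.1 kcal/mol too high, a miss smaller than the card's mean error of 0.7 kcal/mol. At the saddle point, for Si1-C2 the card's middle eight tenths run from 2.14 Å to 2.20 Å, the card's estimate is 2.15 Å, the calculated length 2.17 Å; for Si1-C5 the card's middle eight tenths run from 2.14 Å to 2.19 Å, the card's estimate is 2.16 Å, the calculated length 2.16 Å. Judged by how far the bond changes have come, the transition state is central.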